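Two bonds have to be made and none broken in `COC(=O)[CH:9]=[N+:6]=[N-:3].c1cc(C[C:2]#[CH:7])co1>>COC(=O)[C@@H:9]1[N:6]=[N:3][CH:7]=[C:2]1Cc1ccoc1`: C9-C2 and N3-C7 form.

As drawn, from left to right, this step is a 1,3-dipolar cycloaddition of a diazo compound to an alkyne.

What is the diazo compound? It is methyl diazoacetate. Its reacting chain runs C9, N6, N3. N6, in the middle, bears the formal positive charge, and the terminal N3 bears the formal negative charge. C9 carries one hydrogen and the methyl ester group, attached through the carbonyl carbon of the ester.

What is the alkyne? It is a terminal one. C7 is the end of the triple bond and carries one hydrogen. Its neighbour C2 carries a methylene group, and that methylene group is attached to a furan carbon that has no bond to the ring oxygen.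

Which drawn bonds between the reacting atoms change besides the new ones? C9-N6 drops to a single bond. C2-C7 is triple in the alkyne and double in the product.

What does the product look like at these atoms? C9, N6, N3, C7 and C2 make a ring of five atoms, drawn with no formal charges. The ester-bearing C9 stands next to the methylene-bearing C2, and the hydrogen-bearing C7 stands next to N3. C9 has four different neighbours, namely hydrogen, the ester carbon, N6 and C2, and it is drawn with one configuration.

The level is B3LYP-D3(BJ)/def2-SVP throughout, and the kind of energy is electronic; the zero of every barrier is the separated molecules; nothing was optimised in a solvent model: the gas-phase geometries are kept, and the energy in such a model is computed on them as they are.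

For this step a barrier of 15.9 kcal/mol in a conductor-like polarizable continuum model of acetonitrile stands beside one of 15.4 kcal/mol in the SMD (solvation model based on density) continuum model of acetonitrile: the change of model shifts the barrier by -0.5 kcal/mol.

Among the steps counted for the class, 520 in all, the shifts centre on a median of -0.8 kcal/mol, with eight of ten inside -1.3 kcal/mol to -0.2 kcal/mol; this step is one of the counted; it lies within that span.

Should a further step of the class come up, the class's rule gives that step's barrier in the SMD model of acetonitrile as the one in the conductor-like model of acetonitrile less 0.8 kcal/mol; the margin on that is 0.6 kcal/mol, the farthest that the span runs from its median; the margin is on the shift alone, not on how true either model is; with 0.6 kcal/mol of margin on 0.8 kcal/mol, eight cases of ten share the sign of the shift, while its size runs from -1.3 kcal/mol to -0.2 kcal/mol.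

With this step's own numbers the rule reads 15.9 kcal/mol less 0.8 kcal/mol, or 15.1 kcal/mol, and the calculation in the SMD model of acetonitrile has 15.4 kcal/mol, so that 0.3 kcal/mol lies between the two, inside the margin; with nothing taken off the gap would be 0.5 kcal/mol.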